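Read as drawn, `Brc1ccc([C:2]#[N+:9][N-:3][C:7]2=[C:1]([CH3:5])CCC2)cc1>>Brc1ccc(/[CH:2]=[N:9]/[N:3]=[C:7]2/CCC[C:1]2=[CH2:5])cc1` has a para-bromophenyl ring on the nitrile carbon C2, at one end of the dipole, and a methyl carbon, C5, on the alkene carbon C1, at the far end of the vinyl group.

As drawn, from left to right, this step is a [1,6] shift of hydrogen from a methyl group, cis to the dipole on the far carbon of the vinyl group, to the nitrile carbon of an N-vinyl nitrile imine, giving an azine. This shift is one of two rival steps of this nitrile imine, and this calculation does not show it to beat the other, ring closure to a 4H-pyrazole.

The reactant, `[CH3:5][C:1]1=[C:7]([N-:3][N+:9]#[C:2]c2ccc(Br)cc2)CCC1`, is uncharged overall but carries two formal charges, plus on N9 and minus on N3. C2 and N9 share a triple bond. N3 stands on the alkene carbon C7, and C7 and C1 share a double bond. The carbocycle of the reactant has five ring atoms, and both alkene carbons belong to it. The bromine stands para to the ring carbon that bears the nitrile carbon.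

The product, `[CH2:5]=[C:1]1CCC/[C:7]1=[N:3]/[N:9]=[CH:2]/c1ccc(Br)cc1`, is an azine that carries no formal charges. One bond is new on the product side, H5-C2, and one is gone, H5-C5. C5 holds three hydrogens in the reactant and two in the product, where it is a methylene end outside the carbocycle. C2 holds no hydrogen in the reactant, and in the product it holds the former H5 beside the para-bromophenyl ring. C5-C1 rises to a double bond, and C1-C7 drops to a single bond. C7-N3 rises to a double bond. N9-C2, triple in the reactant, is a double bond in the product.

The geometries, the harmonic frequencies and the energies all come from one level, B3LYP-D3(BJ)/def2-SVP in the gas phase; both reaction energies are taken between the reactant and the product, each at its lowest located minimum, the reactant side's energy being taken off the product side's; the class is one in which one molecule becomes another; 298.15 K, every species an ideal gas at 1 atm; the entropy term means minus the temperature times the entropy of the product side less that of the reactant side, so lost entropy shows as a plus. A correction of +2.4 kcal/mol leads from this step's reaction energy of -21.5 kcal/mol in electronic energy to -19.1 kcal/mol in free energy. Zero-point energy and thermal enthalpy give +0.1 kcal/mol of the correction, the entropy term +2.3 kcal/mol. Taking every class together, over 17,607 computed steps in which one molecule becomes another, none larger than 26 non-hydrogen atoms, the correction has a median of +0.1 kcal/mol, and four in five lie between -1.6 kcal/mol and +3.1 kcal/mol; so the rule by the count of molecules reads, for a step of no known class: its electronic reaction energy unchanged, with 3.0 kcal/mol as the margin. In this one class 99 steps are counted: median correction +1.4 kcal/mol, four fifths of them between +0.6 kcal/mol and +2.5 kcal/mol; this step's own correction lies inside that range. On a further step of the class the estimate of the reaction energy in free energy is its electronic reaction energy plus 1.4 kcal/mol, with a margin of 1.1 kcal/mol, and at least four in five of the counted corrections lie that near the median; such a margin covers the correction alone and says nothing of how accurate either reaction energy is; 1.1 kcal/mol on a median correction of 1.4 kcal/mol: more than half: what the class adds for a further step is the direction of the correction more than a number. On this step the rule by the count of molecules adds nothing: -21.5 kcal/mol against -19.1 kcal/mol computed, 2.4 kcal/mol apart, inside the count's margin of 3.0 kcal/mol. By the class's rule the estimate is -21.5 kcal/mol plus 1.4 kcal/mol, or -20.1 kcal/mol: a gap of 1.0 kcal/mol to the computed -19.1 kcal/mol, inside that rule's margin of 1.1 kcal/mol; the nearer estimate is the class's. B3LYP-D3(BJ)/def2-SVP puts this step's electronic reaction energy too high: on the same geometries ωB97M-V/def2-TZVP gives -29.0 kcal/mol.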